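Let us put both molecules on the board and read what hangs on the reacting atoms. The one partner is `CC(C)(C)[N+:7](=[CH2:8])[O-:5]`. Its nitrogen N7 carries a formal positive charge and a tert-butyl group, it is drawn with a double bond to the methylene carbon C8, and it holds the oxygen O5, which carries the formal negative charge. C8 has nothing on it but two hydrogens. The other partner is `CS[C:6]#[CH:9]`. Here C6 and C9 are joined by a triple bond, C6 bears the methylthio group, and C9 is the open end with a single hydrogen.

Now the product, `CS[C:6]1=[CH:9][CH2:8][N:7](C(C)(C)C)[O:5]1`. We see a ring of five atoms, made of O5, C6, C9, C8 and N7. Two bonds form: C8-C9 is a new bond between the methylene carbon and the hydrogen-bearing alkyne carbon, and O5-C6 is a new bond between the oxygen and the sulfur-bearing carbon. Within the partners, C8-N7 drops to a single bond, and C9-C6 goes from triple as drawn to double as drawn. The formal charges on N7 and O5 are gone in the product.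

So the drawing tells us what must happen, and leaves several things open. Do the two new bonds change together or one after the other? Where on the path does the transition state lie? How high is the barrier, and where does the energy stand once the ring is closed?

Before we walk along the path we fix our terms. On bonds, by bond order is meant the Wiberg bond order in the IAO basis. On energies, unless something else is named, an energy here is an electronic energy at B3LYP-D3(BJ)/def2-SVP in the gas phase, and a barrier is counted from the complex of the two partners.

We start at the reactant end and look at the two gaps that have to close, from C8 across to C9 and from O5 across to C6. In the calculation, 3% into the stretch of the path in which the bonds change, the electronic energy at B3LYP-D3(BJ)/def2-SVP in the gas phase stands at 7.2 kcal/mol above the complex of the two partners; C8-C9 is 2.63 Å long (bond order 0.07), O5-C6 is 2.62 Å long (0.05).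

The next thing to look for is the top of the profile. According to the computed path, the transition state comes at 37% of the stretch of the path in which the bonds change. The five reacting atoms form a ring there. For the height of that point we have a barrier of 14.5 kcal/mol in electronic energy above the complex of the two partners at B3LYP-D3(BJ)/def2-SVP in the gas phase. On the same geometries, a second energy evaluation yields a barrier of 17.7 kcal/mol in electronic energy above the complex of the two partners at ωB97M-V/def2-TZVP//B3LYP-D3(BJ)/def2-SVP in the gas phase.

Then comes the question of sequence between the carbon-carbon bond and the carbon-oxygen bond. Following the bond orders, along the path C8-C9 changes before O5-C6.

What remains is the product end. There we look again at the same two distances, now as bonds of the ring, and at the energy beside them. At that end of the computed path, 100% into the stretch of the path in which the bonds change, the electronic energy at B3LYP-D3(BJ)/def2-SVP in the gas phase stands at 32.1 kcal/mol below the complex of the two partners; C8-C9 is 1.53 Å long (bond order 0.99), O5-C6 is 1.46 Å long (0.97).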